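A: On seeing `C=[CH:5][O:2][C:9](=C)[N:4](C)O`, the forecaster thought at once of a four-centre exchange. It pictured the ring of reacting atoms as cramped, and it reasoned that such an exchange should cost a great deal.

B: What do the drawn structures say by themselves?

A: The products are `C=[CH:5][N:4](C)O` and `C=[C:9]=[O:2]`. N4-C5 forms. C5-O2 breaks, and N4-C9 breaks as well. The reacting atoms make a ring of four at the transition state.

B: And the forecaster's grounds for the height of the barrier?

A: The forecaster reasoned that the vinyl carbon would have to take up the nitrogen lone pair while giving up its oxygen. It judged substitution at such a carbon to be intrinsically hard. The forecaster thought that the vinyl pi system might help a little, and it thought that the hydroxyl group on nitrogen should dull the lone pair. A high barrier was expected on those grounds.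

B: The geometry?

A: The forecaster expected nitrogen to be substantially bound to the vinyl carbon at the saddle point, so the new bond should be close to a made one. The bond from nitrogen to the ketene carbon was expected to be stretched, though the forecaster thought that the small ring would restrain it. Both were guessed at the same length.

B: And the position of the transition state?

A: The forecaster reasoned that a largely made new bond would give late features. It thought that the incomplete cleavage at nitrogen should pull the position back, and it concluded that the transition state would be central.

The energies are electronic energies at B3LYP-D3/TZVP in the gas phase, each side as the set optimised it, each molecule on its own: the energies and the saddle point come from the RGD1 data set, which assigned the saddle point to this reaction with a trained classifier and reports no path followed from it at a DFT level. Ours are the bond orders (Wiberg, IAO basis) and the IAO charges, at B3LYP-D3(BJ)/def2-SVP on the set's geometries.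

B: Take the new bond at the saddle point.

A: The optimised structure has N4-C5 measuring 1.81 Å at the transition state. The forecast of 1.60 Å for N4-C5 was 0.21 Å too short.

B: Then the bond from nitrogen to C9.

A: The same geometry has N4-C9 measuring 1.47 Å. On that distance: the forecast of 1.60 Å for N4-C9 was 0.13 Å too long, which counts as a hit.

B: How far has each bond changed?

A: In bond-order terms, N4-C5 stands at 48% of its change in bond order, and C5-O2 stands at 51% of its change in bond order. By contrast, N4-C9 stands at 16% of its change in bond order. Over all of them, on average the three forming and breaking bonds stand at 38% of their change in bond order.

B: So where does the saddle point stand?

A: The blind forecast that the transition state would be central does not hold: the transition state is early.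

B: Now the energies.

A: Between the two sides the calculation finds a 2.9 kcal/mol reaction energy. For the way back there is a reverse barrier above the separate products that comes to 43.9 kcal/mol. The forward climb comes out as a 46.8 kcal/mol barrier above the reactant. As for the height, the blind forecast of 68.0 kcal/mol for the barrier was 21.2 kcal/mol too high.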